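For the step `Cl[C:4]1=[CH:1]C[CH:3]=[CH:5]1.C1CC([CH:7]=[O:6])C1>>Cl[C:4]1=[CH:5][C@@H:3]2C[C@H:1]1[O:6][C@@H:7]2C1CCC1`, which bonds change, how high is the barrier, and what does the transition state look like?

The forecaster could see the structures, the bonds that change, the level, the medium and the question, and it could see no number of the calculation.

As drawn, from left to right, this step is a hetero-Diels-Alder reaction of a diene with a heterodienophile.

Partner A is `Cl[C:4]1=[CH:1]C[CH:3]=[CH:5]1`, which bears C1, C3, C4 and C5, and partner B is `[O:6]=[CH:7]C1CCC1`, which bears O6 and C7.

Partner A is a five-membered ring with double bonds C4-C1 and C3-C5, a chlorine on C4 and a methylene group between C1 and C3. C4 and C5 are joined by a single bond, so C1 and C3 are the two ends of the diene. Partner B is an aldehyde, and its carbonyl carbon C7 carries a cyclobutyl group. Two bonds form, C3-C7 and C1-O6. C7-O6 drops to a single bond. C4-C1 and C3-C5 each drop to a single bond, and C5-C4 rises to a double bond. The product, `Cl[C:4]1=[CH:5][C@@H:3]2C[C@H:1]1[O:6][C@@H:7]2C1CCC1`, keeps the chlorine on C4. The path in question is the endo one, and the reacting atoms form a ring of six atoms at the transition state.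

The forecaster reasoned that an aliphatic aldehyde with no strong acceptor and no acid to activate it would be a poor dienophile. The forecaster reasoned that the orbital match with the diene would be weak. The chlorine on C4 was thought to make the diene somewhat less nucleophilic. The cyclobutyl group should slightly raise the acceptor orbital of the carbonyl. The forecaster reasoned that the entropic cost of joining two molecules would come on top. These points should all push the barrier up.

The forecaster reasoned that a polarised carbonyl would make the two forming bonds develop unevenly. It reasoned that the electrophilic carbon C7 would make C3-C7 shorter than C1-O6. The forecaster concluded that the transition state would be central.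

Now the calculation. The path has a single stage. Here the level is ωB97M-V/def2-TZVP//B3LYP-D3(BJ)/def2-SVP in the gas phase, energies are told in free energy (low modes after Grimme, 1 atm) and a barrier is measured from the separated molecules, save where something else is named.

Of the frontier orbitals, the calculation places the HOMO of partner A at -6.2 eV at B3LYP-D3(BJ)/def2-SVP and the LUMO of partner B at -0.8 eV at B3LYP-D3(BJ)/def2-SVP. The other pair consists of the HOMO of partner B at -6.9 eV at B3LYP-D3(BJ)/def2-SVP and the LUMO of partner A at -0.9 eV at B3LYP-D3(BJ)/def2-SVP. The gap from the HOMO of partner B to the LUMO of partner A at B3LYP-D3(BJ)/def2-SVP, 6.0 eV, is larger than the gap from the HOMO of partner A to the LUMO of partner B at B3LYP-D3(BJ)/def2-SVP, 5.4 eV.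

Bringing each partner into its shape at the saddle point has a price, and the electronic distortion energy of partner A at B3LYP-D3(BJ)/def2-SVP in the gas phase, 23.7 kcal/mol, is larger than that of partner B, 15.1 kcal/mol. Against that price stands an electronic interaction energy of -21.2 kcal/mol between the two distorted partners at the transition state at B3LYP-D3(BJ)/def2-SVP in the gas phase.

The first figure for the climb is a barrier that comes to 17.5 kcal/mol above the separated molecules, in electronic energy at B3LYP-D3(BJ)/def2-SVP in the gas phase. The second is a barrier that comes to 36.9 kcal/mol above the separated molecules, in free energy (low modes after Grimme, 1 atm) at ωB97M-V/def2-TZVP//B3LYP-D3(BJ)/def2-SVP in the gas phase. The blind forecast of 30.0 kcal/mol for the barrier in free energy (low modes after Grimme, 1 atm) above the separated molecules at ωB97M-V/def2-TZVP//B3LYP-D3(BJ)/def2-SVP in the gas phase was 6.9 kcal/mol too low.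

Across the whole step, from one side of the equation to the other, the calculation has a reaction energy of 7.4 kcal/mol between the separate, relaxed molecules of the two sides, in free energy (low modes after Grimme, 1 atm) at ωB97M-V/def2-TZVP//B3LYP-D3(BJ)/def2-SVP in the gas phase.

The geometry of the saddle point comes next, starting with the new carbon-carbon bond. The optimised structure has C3-C7 measuring 1.99 Å at the transition state, and the path ends with C3-C7 measuring 1.57 Å at the product end of the path. The blind forecast of 2.10 Å for C3-C7 at the transition state was 0.11 Å too long, which counts as a hit.

The new carbon-oxygen bond is the other one to look at. Here the structure has C1-O6 measuring 2.02 Å, and the path ends with C1-O6 measuring 1.45 Å at the product end of the path. The blind forecast of 2.30 Å for C1-O6 at the transition state was 0.28 Å too long.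

Lengths give one view of the saddle point, and electron sharing gives another. By bond order is meant the Wiberg bond order in the IAO basis, at B3LYP-D3(BJ)/def2-SVP. The two new bonds show a C3-C7 bond order of 0.50 at the transition state and a C1-O6 bond order of 0.37. Along the diene frame the structure shows a C5-C4 bond order of 1.43, a C3-C5 bond order of 1.33 and a C4-C1 bond order of 1.36. The carbonyl of partner B shows a C7-O6 bond order of 1.39.

How far have the new bonds come? C3-C7 has made 52% of its change in bond order, and C1-O6 has made 40% of its change in bond order. On average the two forming bonds stand at 46% of their change in bond order. The blind forecast that the transition state would be central holds: this is a central transition state.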